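How far along is this step at its saddle point, and how high is the climb to reach it?

The step as drawn: `C[C:1](=[CH2:6])[CH-:5][N+:2]#[C:8]c1ccc(C#N)cc1>>C[C:1]1=[CH:5][N:2]=[C:8](c2ccc(C#N)cc2)[CH2:6]1`.

As drawn, from left to right, this step is a 1,5-electrocyclisation of a C-vinyl nitrile ylide.

First, the labels. C1 carries the methyl group, is double-bonded to the methylene end C6 and single-bonded to C5. C5 has the formal minus charge and is attached to N2, which has the formal plus charge and a triple bond to C8. C8 carries the aryl ring with the cyano group on it. One bond forms, C8-C6. The product holds a five-membered ring. Its members are C1, C5, N2, C8 and C6. The drawing also shifts other bonds: C1-C6 drops to a single bond, C5-C1 rises to a double bond, and C8-N2 drops to a double bond. C5-N2 is drawn single on each side, and that leaves an open question: does it stay single in the calculation?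

Other things to settle: how long is C8-C6 at the saddle point, how much have the shifting bonds moved by then, and does either joining atom change its charge on the way up?

A note for later: by bond order is meant the Wiberg bond order in the IAO basis, by charge the IAO charge, at B3LYP-D3(BJ)/def2-SVP.

Charges, then, for the two joining atoms. The calculation has C8 with a charge of -0.02 e at the reactant end of the path, then C8 with a charge of 0.03 e at the transition state. The methylene end shows C6 with a charge of -0.32 e at the reactant end of the path, then C6 with a charge of -0.34 e at the transition state.

Now the geometry of the saddle point. The optimised structure has C8-C6 measuring 2.46 Å, and the path ends with C8-C6 measuring 1.51 Å at the product end of the path.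

Next, the bond orders of the carbon framework, where the computed structure has C8-C6 with a bond order of 0.30 at the transition state, C1-C6 with a bond order of 1.56 and C5-C1 with a bond order of 1.29. On the nitrogen side it has C8-N2 with a bond order of 1.86 and C5-N2 with a bond order of 1.42.

Position on the path comes from the new bond: C8-C6 has covered 24% of the way to its product bond order, and the saddle point is early. As for its course, the path runs in one stage.

That leaves the cost of the climb. The setting, unless another is named: electronic energy, M06-2X/def2-TZVP//B3LYP-D3(BJ)/def2-SVP, the gas phase; a barrier is measured from the reactant at its lowest located minimum.

The calculation gives a barrier of 13.4 kcal/mol in electronic energy above the reactant at its lowest located minimum at M06-2X/def2-TZVP//B3LYP-D3(BJ)/def2-SVP in the gas phase.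

The step ends with a -47.7 kcal/mol reaction energy in electronic energy between the reactant and the product, each at its lowest located minimum at M06-2X/def2-TZVP//B3LYP-D3(BJ)/def2-SVP in the gas phase.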